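Look at the groups around the reacting atoms in this drawing: `C[C@:3]12[C@@H](Oc3ccccc3)C[C@H:5]([CH:6]=[N:4]1)[N:8]=[N:7]2>>C[C:3]1=[N:4][CH:6]=[CH:5]C[C@@H]1Oc1ccccc1.[N:8]#[N:7]`. C3 carries a methyl group, and the ring carbon beside it carries a phenoxy group. What sits on C5? A hydrogen, with a methylene group next door. Three bridges of two atoms each join C3 to C5: N4 and C6, N7 and N8, and the carbon pair that holds the phenoxy group.

As drawn, from left to right, this step is a retro-Diels-Alder loss of dinitrogen from the bridged adduct of an azine and an alkene or allene.

Which bonds must go? C3-N7 breaks and N8-C5 breaks, and N7 and N8 leave as dinitrogen. C3-N4 rises to a double bond, C5-C6 rises to a double bond, N7-N8 rises to a triple bond, and C6-N4 drops to a single bond. A six-membered ring remains, with the methyl and phenoxy groups still in place.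

The saddle point and the minima on both sides were optimised at B3LYP-D3(BJ)/def2-SVP, and each other level you meet today is a single point on those geometries. How high is the barrier at each level, and how far apart do the values lie? The level is B3LYP-D3(BJ)/def2-SVP in the gas phase, the energies are given in electronic energy and a barrier is counted from the reactant at its lowest located minimum, unless something else is named.

On its own geometries, this step has a barrier of 6.4 kcal/mol above the reactant at its lowest located minimum, in electronic energy at B3LYP-D3(BJ)/def2-SVP in the gas phase. Swap the basis set on those same geometries, and the calculation gives a barrier of 6.4 kcal/mol above the reactant at its lowest located minimum, in electronic energy at B3LYP-D3(BJ)/6-31G(d)//B3LYP-D3(BJ)/def2-SVP in the gas phase. Swap functional and basis set, and you get a barrier of 8.8 kcal/mol above the reactant at its lowest located minimum, in electronic energy at M06-2X/6-311+G(d,p)//B3LYP-D3(BJ)/def2-SVP in the gas phase.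

Now the two ends of the step. You start from a reaction energy that comes to -32.2 kcal/mol between the separate, relaxed molecules of the two sides, in electronic energy at B3LYP-D3(BJ)/def2-SVP in the gas phase. The second level gives a reaction energy that comes to -30.1 kcal/mol between the separate, relaxed molecules of the two sides, in electronic energy at B3LYP-D3(BJ)/6-31G(d)//B3LYP-D3(BJ)/def2-SVP in the gas phase. The third level gives a reaction energy that comes to -34.8 kcal/mol between the separate, relaxed molecules of the two sides, in electronic energy at M06-2X/6-311+G(d,p)//B3LYP-D3(BJ)/def2-SVP in the gas phase.

Back to the barriers, and take the levels in the same order. From B3LYP-D3(BJ)/def2-SVP to B3LYP-D3(BJ)/6-31G(d)//B3LYP-D3(BJ)/def2-SVP the barrier, counted from the reactant at its lowest located minimum, moves by 0.0 kcal/mol: the two values count as about the same; both barriers are in electronic energy in the gas phase. For the third level, with B3LYP-D3(BJ)/def2-SVP as the reference, M06-2X/6-311+G(d,p)//B3LYP-D3(BJ)/def2-SVP gives a barrier, counted from the reactant at its lowest located minimum, that is 2.4 kcal/mol higher, in electronic energy in the gas phase.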